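What has to change in `O=C(C(F)(F)F)[C:1]#[N+:9][S-:3].CC[C:8]#[C:2]C(=O)OC>>CC[c:8]1[c:1](C(=O)C(F)(F)F)[n:9][s:3][c:2]1C(=O)OC`, and what can I say about its barrier?

Two bonds have to be made, C1-C8 and S3-C2, and no bond has to be broken outright. The step drawn here, read from left to right, is a 1,3-dipolar cycloaddition of a nitrile sulfide to an alkyne. Start with the left-hand molecule, `O=C([C:1]#[N+:9][S-:3])C(F)(F)F`. Its reacting chain is C1, N9 and S3: C1 is triply bonded to N9, N9 carries a formal positive charge, and S3, bonded to N9 alone, carries a formal negative charge. Beyond N9, C1 bears one substituent, a ketone carbonyl whose other side is a trifluoromethyl group. The other molecule, `CC[C:8]#[C:2]C(=O)OC`, has its triple bond between C8 and C2. C8 bears an ethyl group, and C2 bears a methyl ester group through the ester's carbonyl carbon. The product, `CC[c:8]1[c:1](C(=O)C(F)(F)F)[n:9][s:3][c:2]1C(=O)OC`, is a five-membered ring that runs from S3 to N9, C1, C8, C2 and back to S3. In that ring the ketone on C1 stands next to the ethyl group on C8, and the ester on C2 stands next to S3. C1-N9 and C8-C2, triple bonds on the left, are bonds of the ring on the right. Both formal charges are gone in the product, which is drawn neutral at every atom.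

All barriers rest on electronic energies from B3LYP-D3(BJ)/def2-SVP; barriers are heights above the separated molecules; a solvent model enters by single points alone, on the geometries optimised in the gas phase. This step's barrier stands at 3.5 kcal/mol in the gas phase and at 5.1 kcal/mol in a conductor-like polarizable continuum model of toluene, and the shift is +1.6 kcal/mol. Looking at all 413 counted steps of this class, the barrier shifts by a median of +1.3 kcal/mol, in eight of ten steps by +1.0 kcal/mol to +2.0 kcal/mol; this step is one of the counted; it lies within that span. With a further step of the class in view, the class's rule gives that step's barrier in the conductor-like model of toluene as the one in the gas phase plus 1.3 kcal/mol; the margin that goes with the estimate is 0.7 kcal/mol, the farthest that the span runs from its median; no error of a continuum model is in that margin, only the spread of the shift; at 0.7 kcal/mol the margin is over half of the median's 1.3 kcal/mol: the rule says which way the barrier shifts rather than how far. For the step at hand, 3.5 kcal/mol plus 1.3 kcal/mol gives 4.8 kcal/mol; the calculation in the conductor-like model of toluene gives 5.1 kcal/mol, and that leaves 0.3 kcal/mol, inside the margin; with nothing added the gap would be 1.6 kcal/mol.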